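The forecaster thought at once of a poor match on seeing the two structures. Drawn as one step, the reaction is `FC(F)(F)[C:5]([CH:8]=[CH2:2])=[CH2:6].C/[CH:9]=[CH:4]/C=O>>C[C@@H:9]1[CH2:6][C:5](C(F)(F)F)=[CH:8][CH2:2][C@H:4]1C=O`. As drawn, from left to right, this step is a Diels-Alder reaction. Partner A is `[CH2:2]=[CH:8][C:5](=[CH2:6])C(F)(F)F`, which bears C2, C5, C6 and C8, and partner B is `C/[CH:9]=[CH:4]/C=O`, which bears C4 and C9.

Start with what the drawing shows. Partner A has two double bonds, C5-C6 and C2-C8, with C5 and C8 joined to each other, and the trifluoromethyl group stands on C5. Partner B has one double bond, C4-C9, with the aldehyde group on C4 and a methyl group on C9. Going across the arrow, C2-C4 forms and C6-C9 forms, so a six-membered ring closes. C8-C5 rises to a double bond, while C2-C8, C5-C6 and C4-C9 each drop to a single bond. In the product the aldehyde and methyl groups stand on the neighbouring ring carbons C4 and C9, and the trifluoromethyl group stands on C5, at one end of the new ring double bond.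

The forecaster reasoned that the trifluoromethyl group would draw electron density away from partner A. It reasoned that the aldehyde would do the same to partner B. Neither partner should then act as a strong donor. The barrier should stand noticeably above that of a plain hydrocarbon diene with a simple aldehyde partner. The forecaster mistook C4 for the electrophilic end of partner B, which in this enal is the β carbon C9, and so argued that C2-C4 should form ahead of C6-C9. The methyl group on C9 should hold that end back further, and the trifluoromethyl group next to C6 should hinder it slightly too. The forecaster concluded that C2-C4 would be the shorter of the two forming bonds at the transition state. The forecaster judged that the poor match would move the saddle point later than in an activated pairing, but it expected the forming bonds to stay long. The forecaster concluded that the transition state would be central.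

Now to the calculation, beginning with the height of the climb. Energies are given in electronic energy at ωB97M-V/def2-TZVP//B3LYP-D3(BJ)/def2-SVP in the gas phase and a barrier is counted from the separated molecules, unless something else is named. One set of structures, the saddle point and the minima on both sides as optimised at B3LYP-D3(BJ)/def2-SVP, gives a barrier in electronic energy above the separated molecules in the gas phase of 10.0 kcal/mol at B3LYP-D3(BJ)/def2-SVP, 20.0 kcal/mol at B3LYP/6-31G(d), 12.3 kcal/mol at M06-2X/6-31G(d), 13.6 kcal/mol at ωB97X-D/def2-SVP and 17.5 kcal/mol at ωB97M-V/def2-TZVP. The blind forecast of 24.0 kcal/mol for the barrier in electronic energy above the separated molecules at ωB97M-V/def2-TZVP//B3LYP-D3(BJ)/def2-SVP in the gas phase turned out 6.5 kcal/mol too high.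

Beyond the saddle point lies the product, with a reaction energy that comes to -45.3 kcal/mol in electronic energy between the separate, relaxed molecules of the two sides at ωB97M-V/def2-TZVP//B3LYP-D3(BJ)/def2-SVP in the gas phase. The saddle point itself carries a single imaginary frequency of 450i cm-1. The path runs in one stage.

Surrounding the molecules with a continuum is the next question. The barrier, counted from the separated molecules, rises by 1.2 kcal/mol on the way from the gas phase into the SMD (solvation model based on density) continuum model of acetonitrile, at B3LYP-D3(BJ)/def2-SVP, in electronic energy. The barrier, counted from the separated molecules, moves by 0.9 kcal/mol on the way from the gas phase into a conductor-like polarizable continuum model of toluene, at B3LYP-D3(BJ)/def2-SVP, in electronic energy: the two values count as about the same.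

What does it cost to bend the two molecules into the shape of the saddle point? The electronic distortion energy of partner A at B3LYP-D3(BJ)/def2-SVP in the gas phase, 18.3 kcal/mol, is larger than that of partner B, 13.1 kcal/mol. The 18.3 kcal/mol of electronic energy to distort partner A, the 13.1 kcal/mol of electronic energy to distort partner B and the electronic interaction energy of -21.4 kcal/mol between them add up to the barrier of 10.0 kcal/mol in electronic energy above the separated molecules at B3LYP-D3(BJ)/def2-SVP in the gas phase.

The frontier orbitals of the separate molecules come next. Partner A has the HOMO of partner A at -7.2 eV at B3LYP-D3(BJ)/def2-SVP and the LUMO of partner A at -1.5 eV at B3LYP-D3(BJ)/def2-SVP. Partner B has the HOMO of partner B at -6.9 eV at B3LYP-D3(BJ)/def2-SVP and the LUMO of partner B at -1.8 eV at B3LYP-D3(BJ)/def2-SVP. The gap from the HOMO of partner A to the LUMO of partner B at B3LYP-D3(BJ)/def2-SVP, 5.4 eV, and the gap from the HOMO of partner B to the LUMO of partner A at B3LYP-D3(BJ)/def2-SVP, 5.4 eV, are about the same.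

Then the geometry of the saddle point, one new bond at a time. The optimised structure has C2-C4 at 2.47 Å at the transition state. The forecast of 2.15 Å for C2-C4 turned out 0.32 Å too short. At the methyl-bearing carbon, the calculation places C6-C9 at 2.07 Å. The forecast of 2.45 Å for C6-C9 turned out 0.38 Å too long. The finished ring has C2-C4 at 1.55 Å at the product end of the path and C6-C9 at 1.55 Å. In the motion across the saddle point, C2-C4 makes up 33% of the stretching of the two forming bonds in the imaginary mode, and C6-C9 makes up 67% of the stretching of the two forming bonds in the imaginary mode.

Lengths are one measure of a bond, and bond orders are another. The bond orders are of Wiberg's kind, in the IAO basis and the charges are IAO charges, at B3LYP-D3(BJ)/def2-SVP. The two new links show C2-C4 with a bond order of 0.27 at the transition state and C6-C9 with a bond order of 0.45. Within partner A, the computed structure has C8-C5 with a bond order of 1.33, C2-C8 with a bond order of 1.57 and C5-C6 with a bond order of 1.41. Partner B contributes C4-C9 with a bond order of 1.40. C6-C9 is further along than C2-C4 at the transition state.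

How far has the whole change come at this point? C2-C4 stands at 28% of its change in bond order at the transition state, and C6-C9 stands at 46% of its change in bond order. On average the two forming bonds stand at 37% of their change in bond order. The blind forecast that the transition state would be central does not hold: the saddle point is early.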